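`Br[c:4]1[cH:3][cH:9]o[cH:2]1.CC[CH:6]=[S:1]`

The ring in which the bonds change has six atoms: C2, C4, C3 and C9 from the diene `Br[c:4]1[cH:3][cH:9]o[cH:2]1`, C6 and S1 from the dienophile `CC[CH:6]=[S:1]`. Bromine stands on C4, the neighbour of C2. Let us draw one way of closing that ring: `Br[c:4]1[cH:3][cH:9]o[cH:2]1.CC[CH:6]=[S:1]>>CC[C@H:6]1[C@H:2]2O[C@H:9]([CH:3]=[C:4]2Br)[S:1]1`. Here C2-C6 and C9-S1 form, C6-S1 drops to a single bond, and C4-C3 rises to a double bond. Now we draw the other way: `Br[c:4]1[cH:3][cH:9]o[cH:2]1.CC[CH:6]=[S:1]>>CC[C@@H:6]1[C@H:9]2O[C@H:2]([C:4](Br)=[CH:3]2)[S:1]1`. Here C9-C6 and C2-S1 form, and sulfur ends up bonded to C2.

Each pairing of atoms has an exo and an endo form. That gives us four names and four products: the exo sulfur opposite inner substituent path to `CC[C@@H]1S[C@H]2C=C(Br)[C@@H]1O2`, the endo sulfur opposite inner substituent path to `CC[C@H]1S[C@H]2C=C(Br)[C@@H]1O2`, the endo sulfur near inner substituent path to `CC[C@H]1S[C@@H]2O[C@H]1C=C2Br`, and the exo sulfur near inner substituent path to `CC[C@H]1S[C@H]2O[C@@H]1C=C2Br`. Two questions stand open on the board. How far has each new bond come at its transition state? And how high is each barrier?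

We fix our measure of bonding at the start: bond orders are Wiberg bond orders in the IAO basis, at B3LYP-D3(BJ)/def2-SVP. Take the exo sulfur opposite inner substituent path. Its optimised saddle point has lengths of 2.06 Å for C2-C6 and 2.57 Å for C9-S1 at the transition state of the exo sulfur opposite inner substituent path. C2-C6 stands at 48% of its change in bond order, and C9-S1 stands at 33% of its change in bond order. For the energies, unless something else is named, an energy here is an electronic energy at ωB97M-V/def2-TZVP on geometries from B3LYP-D3(BJ)/def2-SVP in the gas phase and a barrier is counted from the separated molecules. In the calculation this path has an 8.4 kcal/mol barrier in electronic energy above the separated molecules at ωB97M-V/def2-TZVP//B3LYP-D3(BJ)/def2-SVP in the gas phase on the exo sulfur opposite inner substituent path.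

We keep the pairing and turn to the endo sulfur opposite inner substituent path. The computed structure has lengths of 2.07 Å for C2-C6 and 2.53 Å for C9-S1 at the transition state of the endo sulfur opposite inner substituent path. C2-C6 stands at 48% of its change in bond order, and C9-S1 stands at 34% of its change in bond order. This path comes to an 8.8 kcal/mol barrier in electronic energy above the separated molecules at ωB97M-V/def2-TZVP//B3LYP-D3(BJ)/def2-SVP in the gas phase on the endo sulfur opposite inner substituent path.

Now we swap the pairing and take the endo sulfur near inner substituent path. Its transition state shows lengths of 2.10 Å for C9-C6 and 2.48 Å for C2-S1 at the transition state of the endo sulfur near inner substituent path. C9-C6 stands at 46% of its change in bond order, and C2-S1 stands at 37% of its change in bond order. The calculation gives this path a 9.3 kcal/mol barrier in electronic energy above the separated molecules at ωB97M-V/def2-TZVP//B3LYP-D3(BJ)/def2-SVP in the gas phase on the endo sulfur near inner substituent path.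

The exo sulfur near inner substituent path is the last on the board. Its saddle point has lengths of 2.10 Å for C9-C6 and 2.48 Å for C2-S1 at the transition state of the exo sulfur near inner substituent path. C9-C6 stands at 46% of its change in bond order, and C2-S1 stands at 37% of its change in bond order. Here we find a 9.5 kcal/mol barrier in electronic energy above the separated molecules at ωB97M-V/def2-TZVP//B3LYP-D3(BJ)/def2-SVP in the gas phase on the exo sulfur near inner substituent path.

Now we set the barriers side by side, beginning with the two paths that share the first pairing. The barrier in electronic energy above the separated molecules at ωB97M-V/def2-TZVP//B3LYP-D3(BJ)/def2-SVP in the gas phase of the endo sulfur opposite inner substituent path and that of the exo sulfur opposite inner substituent path lie 0.4 kcal/mol apart, which counts as about the same. The exo sulfur opposite inner substituent path and the endo sulfur opposite inner substituent path lie too close to name a winner. All four barriers lie within a range of 1.1 kcal/mol between the lowest and the highest value of the barrier in electronic energy above the separated molecules at ωB97M-V/def2-TZVP//B3LYP-D3(BJ)/def2-SVP in the gas phase in the series.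

What does the swap of pairing do with the exo label held fixed? Going from the exo sulfur opposite inner substituent path to the exo sulfur near inner substituent path raises the barrier in electronic energy above the separated molecules at ωB97M-V/def2-TZVP//B3LYP-D3(BJ)/def2-SVP in the gas phase by 1.1 kcal/mol, from 8.4 kcal/mol to 9.5 kcal/mol. And across the pairing with exo on one side and endo on the other? The barrier in electronic energy above the separated molecules at ωB97M-V/def2-TZVP//B3LYP-D3(BJ)/def2-SVP in the gas phase on the exo sulfur opposite inner substituent path, 8.4 kcal/mol, and that on the endo sulfur near inner substituent path, 9.3 kcal/mol, are about the same. Likewise, the barrier in electronic energy above the separated molecules at ωB97M-V/def2-TZVP//B3LYP-D3(BJ)/def2-SVP in the gas phase on the endo sulfur opposite inner substituent path, 8.8 kcal/mol, and that on the exo sulfur near inner substituent path, 9.5 kcal/mol, are about the same.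

Where on each path does the saddle point stand? The transition state is central in all four paths. And what of the four products, each measured against the separated starting molecules? In rising order of the reaction energy in electronic energy between the separate, relaxed molecules of the two sides at ωB97M-V/def2-TZVP//B3LYP-D3(BJ)/def2-SVP in the gas phase: the exo sulfur opposite inner substituent path, -18.4 kcal/mol, and the exo sulfur near inner substituent path, -18.2 kcal/mol, and the endo sulfur opposite inner substituent path, -18.0 kcal/mol, and the endo sulfur near inner substituent path, -17.9 kcal/mol, about the same.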